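Hydroxyl groups sit on all three carbons that react in `C[C:9](C)([OH:4])/[C:5](O)=[CH:2]/O>>C[C:9](C)=[C:5](O)[CH:2](O)[OH:4]`. This step is classed by the bonds that change in it: a carbon-oxygen bond forms, a carbon-oxygen bond breaks, a carbon-carbon single bond becomes a double bond and a carbon-carbon double bond becomes a single bond; the other members are steps that start from one molecule, taken from two public data sets and computed anew, that share this pattern. For the class it counts which bonds change and which of them share an atom, nothing else in the molecule; no member has more than 10 non-hydrogen atoms. The reactant is a small open-chain molecule of eight non-hydrogen atoms, with no ring and no formal charge. C5 and C2 are joined by a carbon-carbon double bond, and each bears a hydroxyl group; C2 carries one hydrogen as well. C9, attached to C5, is a saturated carbon with two methyl groups and the hydroxyl group of O4. The double bond is drawn with C9 and the hydroxyl group on C2 on opposite sides. C9 bears no hydrogen, and neither does C5. O4 is the atom that changes partners: it stands on C9, three bonds from C2 along the path through C5. C2-O4 forms and C9-O4 breaks, with O4 taking its hydrogen along. C5-C2 drops to a single bond and C9-C5 rises to a double bond. At the saddle point the reacting atoms C2, C5, C9 and O4 form a ring of four atoms. New in the product is the double bond between C9 and C5, with two methyl groups on C9 and a hydroxyl group on C5; C2, now a saturated carbon, bears two hydroxyl groups and one hydrogen. Counted from the minimum at the reactant end of the path: electronic energies, gas phase, geometries from B3LYP-D3(BJ)/def2-SVP throughout. 64.7 kcal/mol at B3LYP-D3(BJ)/def2-SVP, 65.4 kcal/mol at ωB97M-V/def2-TZVP: this step's barrier moves by +0.7 kcal/mol between the two. Its class, 302 steps computed alike, has a median of +0.7 kcal/mol for that change, with eight of ten from -1.5 kcal/mol to +4.4 kcal/mol: this step lies inside that span. A median move of +0.7 kcal/mol is less than the scatter around it: the allowance counts for more than the median; for a next step of this class computed alike, add the class's median to its barrier at B3LYP-D3(BJ)/def2-SVP and allow 3.7 kcal/mol either way for the barrier at ωB97M-V/def2-TZVP: the sum lay that near in eight of ten or more of the steps counted. For this step the sum of 64.7 kcal/mol and the median is 65.4 kcal/mol; the barrier at ωB97M-V/def2-TZVP is 65.4 kcal/mol, 0.0 kcal/mol away, within the allowance; without the median the distance is 0.7 kcal/mol. This step is itself among the 302 steps counted.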